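The groups at the reacting atoms can be read straight off the drawn reaction, `C[c:2]1[n:5][n:11][cH:4][n:9][n:10]1.O=[N+]([O-])[CH:3]=[CH2:8]>>C[C@:2]12[N:5]=[N:11][C@H:4]([N:9]=[N:10]1)[CH2:8][C@@H:3]2[N+](=O)[O-]`. The six-membered ring of `C[c:2]1[n:5][n:11][cH:4][n:9][n:10]1` holds four nitrogens and two carbons. These two carbons, C2 and C4, stand opposite each other, with N5 and N11 on one side of the ring and N10 and N9 on the other. C2 carries a methyl group and has N5 and N10 as its ring neighbours. C4 carries a hydrogen and has N11 and N9 as its ring neighbours. The two ring carbons therefore differ by the methyl group alone. In `[CH2:8]=[CH:3][N+](=O)[O-]`, a double bond joins C3 and C8. C3 bears the nitro group and one hydrogen, while C8 is a methylene end with two hydrogens. The nitro nitrogen carries a formal positive charge and one of its oxygens a formal negative charge, so the molecule as a whole is neutral.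

As drawn, from left to right, this step is a Diels-Alder reaction of an azine with an alkene.

The labels pair the ends of the two molecules. C2, the ring carbon with the methyl group, meets C3, the carbon with the nitro group. C4, the ring carbon with the hydrogen, meets C8, the methylene end. Two bonds form, and no bond breaks as drawn. C2-C3 forms as a new bond, and C4-C8 forms as a new bond. In the alkene, C3-C8 drops to a single bond. In the ring, C2-N5 drops to a single bond, as do C2-N10, N9-C4 and N11-C4. N5-N11 rises to a double bond, and N10-N9 rises to a double bond.

The product, `C[C@:2]12[N:10]=[N:9][C@H:4]([CH2:8][C@@H:3]1[N+](=O)[O-])[N:11]=[N:5]2`, is bicyclic. C2 and C4 are its bridgeheads, linked by three bridges of two atoms each: N5 and N11, N10 and N9, and C3 and C8. Any two of these bridges, with C2 and C4, make up a six-membered ring. C2 keeps its methyl group and C4 its hydrogen. C3 keeps the nitro group and one hydrogen, and C8 remains a methylene group. The nitro group and the methyl group thus stand on neighbouring carbons, C3 and C2. The product is drawn with a defined configuration at C2, C3 and C4.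

Energies are electronic, at B3LYP-D3(BJ)/def2-SVP in the gas phase, counted from the complex of the two partners; how far a bond has come means the share made of its change in Wiberg bond order between the path's two ends. The step has a barrier of 17.2 kcal/mol and a reaction energy of -14.5 kcal/mol. The saddle point has C2-C3 at 2.24 Å (bond order 0.31) and C4-C8 at 2.04 Å (bond order 0.43). At the saddle point the two forming bonds have come 39% of their way on the mean; its class, 210 steps computed alike, has a median of 42%, with eight of ten from 39% to 44%: this step lies at the lower edge of that span, within a point of its end. Up to a reaction energy of -7.0 kcal/mol, their median, these steps make up the more downhill half, with saddle points at a median of 41%; the other half at 43%: in this class the bonds have come less far at the saddle points of the more downhill steps; this step is of the more downhill half. Three classes computed alike, in the order of their median reaction energies, each with that median and with the median of how far the bonds have come at its saddle points: a retro-Diels-Alder loss of dinitrogen from a 3,6-dihydropyridazine to a diene, 274 steps: -31.5 kcal/mol, 38%; a transfer of two hydrogens from formic acid to a carbonyl group, drawn as one step, 66 steps: -17.7 kcal/mol, 42%; this step's class, 210 steps: -7.0 kcal/mol, 42%. On a next step of this step's class allow for 3 points to either side of the class's median: eight of ten or more of its steps lie within that; less far the more downhill that next step is. At the more reliable ωB97M-V/def2-TZVP the median reaction energy for this step's class would be about -13 kcal/mol in place of -7.0 kcal/mol.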